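`C=[C:6]1[C-:3]=[C:5](C)[NH2+:9]1`

The bonds that have to be made and broken, N9-C6 and C3-C6, are read from the labelled reaction `C=[C:6]1[C-:3]=[C:5](C)[NH2+:9]1>>C=[C:6]=[C:3]=[C:5](C)[NH2:9]`. A carbon-nitrogen bond breaks and a carbon-carbon single bond becomes a double bond: this step and the other members of its class, steps that start from one molecule, taken from a public data set and computed anew, share this pattern of bonds. The class takes in which changing bonds share an atom and leaves out all else in a structure; in size the members go up to 10 non-hydrogen atoms. The reactant `C=[C:6]1[C-:3]=[C:5](C)[NH2+:9]1` is a four-membered ring of three carbons and one nitrogen, with the ring atoms in the order C6, C3, C5, N9. C6 carries a methylene group outside the ring by a double bond. C3 carries the formal negative charge and bears no hydrogen, and it is double-bonded to C5. C5 bears a methyl group and is singly bonded to N9. N9 bears two hydrogens and the formal positive charge, and it closes the ring through its bond to C6. C5 and C6 link the two charged atoms, and their formal charges cancel to give a neutral molecule. Reactant and product are isomers. N9-C6 breaks and the ring opens, and C3-C6 rises to a double bond. The product `C=[C:6]=[C:3]=[C:5](C)[NH2:9]` is an open chain of four carbons with three consecutive double bonds, and C6 and C3 each now stand between two of them. N9 is now an uncharged amino group on C5, beside the methyl group, and C3 has lost its formal charge. Barriers from the minimum at the reactant end of the path, in electronic energy, in the gas phase, on geometries optimised at B3LYP-D3(BJ)/def2-SVP. From B3LYP-D3(BJ)/def2-SVP to ωB97M-V/def2-TZVP this step's barrier goes from 3.2 kcal/mol to 5.6 kcal/mol: by +2.4 kcal/mol. Of its class 87 steps are computed alike: for them that move has a median of +2.2 kcal/mol, and eight of ten lie between +0.6 kcal/mol and +4.3 kcal/mol: this step lies inside that span. Take the barrier at B3LYP-D3(BJ)/def2-SVP of a next step computed alike and add the median of its class; the barrier at ωB97M-V/def2-TZVP should lie within 2.1 kcal/mol of that: of the steps counted, eight of ten or more bear that out. Taken as it is, this step's barrier at B3LYP-D3(BJ)/def2-SVP misses the one at ωB97M-V/def2-TZVP by 2.4 kcal/mol; the class's median added gives a sum of 5.4 kcal/mol, 0.2 kcal/mol away: within the allowance. This step is one of the 87 steps counted.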